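You ask what happens when the three-membered ring of this molecule opens, and how high the barrier is?

Begin with the drawn reactant, `CC1=N[C@H](C)[N@@+:4]2(C)[CH-:3][C@@H:1]12`. N4 carries a methyl group and a positive formal charge. It sits in a three-membered ring with C1 and C3. Its remaining neighbour is a ring carbon bearing a methyl group. C3 carries one hydrogen and the negative formal charge. C1 carries one hydrogen and is bonded to the imine carbon, which has a methyl group of its own.

Now the drawn product, `CC1=NC(C)[N:4](C)[CH:3]=[CH:1]1`. It is neutral and has a six-membered ring. N4-C1 breaks and C3-C1 rises to a double bond. N4-C3 is drawn single on both sides.

From these structures one would expect an easy opening. The forecaster pictured the reactant as a high-energy species with a poorly stabilised carbanion. It reasoned that the imine carbon could accept some developing electron density, which would lower the barrier further. It expected a small barrier above a shallow reactant minimum. The breaking bond should reach the length of a partly broken carbon-nitrogen bond at the transition state.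

Let us go to that transition state. By bond order is meant the Wiberg bond order in the IAO basis, by charge the IAO charge, at B3LYP-D3(BJ)/def2-SVP. The calculation takes N4-C1 from an N4-C1 distance of 1.47 Å at the reactant end of the path to an N4-C1 distance of 1.81 Å at the transition state. The forecast of 1.95 Å for N4-C1 came out 0.14 Å too long, which counts as a hit.

How do the three bonds stand at this point? The optimised structure has a bond order of 0.55 for N4-C1, a bond order of 1.31 for C3-C1 and a bond order of 0.93 for N4-C3. N4-C1 stands at 45% of its change in bond order, and the saddle point is central. Along the path the bonds change in one stage.

That leaves the energy. The level is ωB97M-V/def2-TZVP//B3LYP-D3(BJ)/def2-SVP in the gas phase and the energies are given in electronic energy, unless something else is named; a barrier is counted from the minimum at the reactant end of the path. For the climb to the saddle point, the calculation gives a 20.4 kcal/mol barrier in electronic energy above the minimum at the reactant end of the path at ωB97M-V/def2-TZVP//B3LYP-D3(BJ)/def2-SVP in the gas phase. The blind forecast of 7.0 kcal/mol for the barrier in electronic energy above the minimum at the reactant end of the path at ωB97M-V/def2-TZVP//B3LYP-D3(BJ)/def2-SVP in the gas phase came out 13.4 kcal/mol too low.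

Where does the step end? It finishes with a reaction energy of -65.0 kcal/mol in electronic energy between the minima at the two ends of the path at ωB97M-V/def2-TZVP//B3LYP-D3(BJ)/def2-SVP in the gas phase.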